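`C[CH2:6][OH:4].COC[C:2](c1ccoc1)=[O:1]`

Ketone side first: the carbonyl carbon C2, double-bonded to O1, carries a furan ring and a methoxymethyl group. On the alcohol side, C6 carries a methyl group, H6 and O4, and O4 carries H4. As drawn: `C[CH2:6][OH:4].COC[C:2](c1ccoc1)=[O:1]>>C[CH:6]=[O:4].COC[C@H:2](c1ccoc1)[OH:1]`.

As drawn, from left to right, this step is an uncatalysed transfer of two hydrogens from an alcohol to a carbonyl group.

H6-C2 and H4-O1 form; H6-C6 and O4-H4 break. C6-O4 rises to a double bond, and C2-O1 drops to a single bond.

The forecaster reasoned that nothing external would activate either partner. It reasoned that the two molecules would pay the whole cost of polarizing the carbon-hydrogen bond and the carbonyl. The forecaster thought H6-C6 would be strong and unpolarized. Furan conjugation should make C2 less electrophilic and raise the barrier, and the methoxymethyl group should offset that inductively. The methyl group on C6 should ease the departure of H6.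

For the energy of the exchange, the forecaster reasoned that reducing a ketone would return less energy than reducing an aldehyde. Furan conjugation should further stabilize the ketone that is lost, so the exchange should be uphill. The ether oxygen should pull the number back toward zero.

What follows is electronic energy at ωB97M-V/def2-TZVP on geometries from B3LYP-D3(BJ)/def2-SVP in the gas phase, with each barrier counted from the separated molecules, wherever nothing else is named.

The calculation finds a 29.2 kcal/mol barrier in electronic energy above the separated molecules at ωB97M-V/def2-TZVP//B3LYP-D3(BJ)/def2-SVP in the gas phase.

The blind forecast of 38.0 kcal/mol for the barrier in electronic energy above the separated molecules at ωB97M-V/def2-TZVP//B3LYP-D3(BJ)/def2-SVP in the gas phase was 8.8 kcal/mol too high.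

Now the kinds of energy, one at a time. Zero-point energy brings a 25.8 kcal/mol barrier in electronic energy with zero-point energy above the separated molecules at ωB97M-V/def2-TZVP//B3LYP-D3(BJ)/def2-SVP in the gas phase. Enthalpy comes next, with a 25.2 kcal/mol barrier in enthalpy above the separated molecules at ωB97M-V/def2-TZVP//B3LYP-D3(BJ)/def2-SVP in the gas phase. Free energy brings a 37.7 kcal/mol barrier in free energy (harmonic, 1 atm) above the separated molecules at ωB97M-V/def2-TZVP//B3LYP-D3(BJ)/def2-SVP in the gas phase.

Note for later on low modes after Grimme: each vibration's entropy lies between that of a harmonic oscillator and that of a free rotor, the softer the vibration the closer to the rotor, while zero-point energy and enthalpy stay harmonic. That treatment gives a 38.6 kcal/mol barrier in free energy (low modes after Grimme, 1 atm) above the separated molecules at ωB97M-V/def2-TZVP//B3LYP-D3(BJ)/def2-SVP in the gas phase.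

The standard state comes last, and the harmonic treatment there shows a 35.8 kcal/mol barrier in free energy (harmonic, 1 M) above the separated molecules at ωB97M-V/def2-TZVP//B3LYP-D3(BJ)/def2-SVP in the gas phase. Its Grimme counterpart is a 36.8 kcal/mol barrier in free energy (low modes after Grimme, 1 M) above the separated molecules at ωB97M-V/def2-TZVP//B3LYP-D3(BJ)/def2-SVP in the gas phase.

Now where the step leads. The path shows a 2.9 kcal/mol reaction energy in electronic energy between the minima at the two ends of the path at ωB97M-V/def2-TZVP//B3LYP-D3(BJ)/def2-SVP in the gas phase. It also carries a 4.7 kcal/mol reaction energy in electronic energy between the minima at the two ends of the path at B3LYP-D3(BJ)/def2-SVP in the gas phase. The free molecules show a 3.3 kcal/mol reaction energy in electronic energy between the separate, relaxed molecules of the two sides at ωB97M-V/def2-TZVP//B3LYP-D3(BJ)/def2-SVP in the gas phase. On the reaction energy, the blind forecast of 4.0 kcal/mol for the reaction energy in electronic energy between the separate, relaxed molecules of the two sides at ωB97M-V/def2-TZVP//B3LYP-D3(BJ)/def2-SVP in the gas phase was 0.7 kcal/mol too high, which counts as a hit.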